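Read the groups at the reacting atoms off the step as drawn: `c1ccc(CC[C:2]#[CH:8])cc1.C[S:1][OH:5]>>C[S@:1]([C:2](CCc1ccccc1)=[CH2:8])=[O:5]`.

The step drawn here, read from left to right, is a syn addition of a sulfenic acid to an alkyne over five centres, giving the vinyl sulfoxide.

What sits on the alkyne `[CH:8]#[C:2]CCc1ccccc1`? C8 is its end carbon and carries one hydrogen; C2, its inner carbon, carries a two-carbon chain that ends in a phenyl ring. And on the sulfenic acid `C[S:1][OH:5]`? S1 carries a methyl group and O5, and O5 carries H5. On the right you have one molecule, the vinyl sulfoxide `[CH2:8]=[C:2](CCc1ccccc1)[S@@:1](C)=[O:5]`. Which bonds are new? C2-S1 forms, joining the sulfur to the inner carbon, and C8-H5 forms at the end carbon, which now holds two hydrogens. Which bond is gone? O5-H5 breaks, and H5 passes from O5 to C8. What becomes of the alkyne's own link? C8-C2, a triple bond on the left, is a double bond on the right. The bond between sulfur and oxygen is drawn single on the left and double on the right. S1 carries the methyl group, O5 and C2 in the product, and the drawing gives it a defined configuration.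

One set of geometries, optimised at B3LYP-D3(BJ)/def2-SVP, serves both levels; each reaction energy is taken between the separate, relaxed molecules of the two sides; electronic energies in the gas phase are used throughout. From B3LYP-D3(BJ)/def2-SVP to ωB97M-V/def2-TZVP this step's reaction energy goes from -27.3 kcal/mol to -30.9 kcal/mol: a shift of -3.6 kcal/mol. Over 289 counted steps of this class, the shift has a median of -4.4 kcal/mol, eight of ten from -5.1 kcal/mol to -2.8 kcal/mol; this step, one of those counted, lies inside that span. On a further step of the class, the reaction energy at ωB97M-V/def2-TZVP is estimated as the one at B3LYP-D3(BJ)/def2-SVP less 4.4 kcal/mol, usually to within 1.6 kcal/mol, that span's farthest reach from its median; such a margin covers the move from one level to the other and says nothing of the error left at the second. Applied to this step, the rule turns -27.3 kcal/mol into -31.7 kcal/mol (less 4.4 kcal/mol), where ωB97M-V/def2-TZVP gives -30.9 kcal/mol, a gap of 0.8 kcal/mol, inside the margin.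

How often such an estimate holds was counted on some computed cases of the class; for further cases it may hold less often.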